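`Fc1cc(F)cc([C:6]#[N+:3][S-:4])c1.FC(F)(F)[C:7]#[CH:9]`

C6 of `Fc1cc(F)cc([C:6]#[N+:3][S-:4])c1` carries the difluorophenyl ring, N3 sits next to it with a formal positive charge, and S4 is the bare end of the chain, with a formal negative charge and no substituent at all. In `FC(F)(F)[C:7]#[CH:9]` the triple bond joins C7, which bears the trifluoromethyl group, to C9, which bears a hydrogen and nothing else. So one partner offers two ends, C6 and S4, and the other offers two ends, C7 and C9, and each end of the first has to find an end of the second. Two pairings exist, and they are the whole fork. The paths are named for what the carbon with the trifluoromethyl group ends up bonded to.

On the substituted carbon at carbon path, C6-C7 forms and S4-C9 forms, giving `Fc1cc(F)cc(-[c:6]2[n:3][s:4][cH:9][c:7]2C(F)(F)F)c1`. On the substituted carbon at sulfur path, C6-C9 forms and S4-C7 forms, giving `Fc1cc(F)cc(-c2cc(C(F)(F)F)sn2)c1`. Two bonds form on each path. Both products are drawn with a five-membered ring. The trifluoromethyl group stands next to the aryl-bearing carbon in the first product and next to sulfur in the second.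

From these structures alone the forecaster reasoned that the trifluoromethyl group would make the alkyne the electron-poor partner. It reasoned that the filled orbital of the dipole and the empty orbital of the alkyne would control the meeting. The forecaster expected that the empty orbital would have its larger lobe on C9, and, mistakenly, that C6 would carry the larger coefficient on the other side; in a nitrile sulfide that filled orbital is largest on the sulfur. On the forecaster's premise, matching large with large should pair C6 with C9 and should leave S4 for C7. The forecaster argued that the difluorophenyl ring on C6 would get in the way of a trifluoromethyl group on the neighbouring carbon, and that the bare S4 would put up with that neighbour easily. The forecaster expected that the substituted carbon at sulfur path would have the lower barrier, and that the other path would lie above it by a definite gap.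

Barriers are counted from the separated molecules; unless something else is named they are given in electronic energy, in the gas phase, at ωB97M-V/def2-TZVP//B3LYP-D3(BJ)/def2-SVP. The blind forecast that the substituted carbon at sulfur path would have the lower barrier does not hold: the barrier in electronic energy above the separated molecules at ωB97M-V/def2-TZVP//B3LYP-D3(BJ)/def2-SVP in the gas phase on the substituted carbon at sulfur path, 7.8 kcal/mol, is higher than that on the substituted carbon at carbon path, 6.6 kcal/mol. On the size of the gap, the blind forecast of 2.5 kcal/mol for the gap by which the substituted carbon at sulfur path would lie below the other, both barriers taken in electronic energy above the separated molecules at ωB97M-V/def2-TZVP//B3LYP-D3(BJ)/def2-SVP in the gas phase, came out 3.7 kcal/mol too large.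

Now to the saddle points themselves, one path at a time. The bond orders are of Wiberg's kind, in the IAO basis, at B3LYP-D3(BJ)/def2-SVP. The path that joins C6 to C7 reaches a structure with C6-C7 at 2.42 Å and S4-C9 at 2.62 Å at the transition state of the substituted carbon at carbon path. Both of these are new bonds of the ring, with C6 on one and S4 on the other. C6 and S4 are the same two atoms on the second path, and C7 and C9 have traded places. The path that joins C6 to C9 reaches a structure with C6-C9 at 2.35 Å and S4-C7 at 2.72 Å at the transition state of the substituted carbon at sulfur path.

With both paths laid out, the substituted carbon at carbon path is favoured over the substituted carbon at sulfur path, of the paths computed. Between the two barriers, the barrier in electronic energy above the separated molecules at ωB97M-V/def2-TZVP//B3LYP-D3(BJ)/def2-SVP in the gas phase of the substituted carbon at sulfur path lies 1.2 kcal/mol above that of the substituted carbon at carbon path.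

Next, the two saddle points side by side. On progress in bond order, the mean share of their change in bond order that the two forming bonds have made at the transition state of the substituted carbon at carbon path, 19%, and that at the transition state of the substituted carbon at sulfur path, 17%, are about the same. As for the balance between the two forming bonds, the synchronicity at the transition state of the substituted carbon at sulfur path, 0.99, is larger than that at the transition state of the substituted carbon at carbon path, 0.86, and at the transition state of the substituted carbon at sulfur path, S4-C7 and C6-C9 are about equally far along. On position along the path, the transition state is early in both paths. At the product side, the reaction energy in electronic energy between the separate, relaxed molecules of the two sides at ωB97M-V/def2-TZVP//B3LYP-D3(BJ)/def2-SVP in the gas phase on the substituted carbon at carbon path, -93.1 kcal/mol, and that on the substituted carbon at sulfur path, -92.6 kcal/mol, are about the same. Last comes the other pair of barriers: the barrier in electronic energy above the separated molecules at B3LYP-D3(BJ)/def2-SVP in the gas phase on the substituted carbon at sulfur path, 4.4 kcal/mol, is higher than that on the substituted carbon at carbon path, 3.3 kcal/mol.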